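`C/[N+:7]([CH2-:8])=[CH:2]\[C:1](C)=O.C[C:9]#[C:5]Br`

Let us put the bonds on the board. C2-C5 forms and C8-C9 forms; those are the two new bonds. The reaction as we draw it is `C/[N+:7]([CH2-:8])=[CH:2]\[C:1](C)=O.C[C:9]#[C:5]Br>>C[N:7]1[CH2:8][C:9](C)=[C:5](Br)[C@H:2]1[C:1](C)=O`.

On the left we have `C/[N+:7]([CH2-:8])=[CH:2]\[C:1](C)=O`. C8 is the methylene end with the formal negative charge, N7 carries the formal positive charge and a methyl group, and C2 bears the acetyl group through C1. The partner is `C[C:9]#[C:5]Br`, with bromine on C5 and a methyl group on C9. In the product `C[N:7]1[CH2:8][C:9](C)=[C:5](Br)[C@H:2]1[C:1](C)=O` the ring runs N7, C8, C9, C5, C2 and back to N7, so it has five members. The triple bond C5-C9 drops to a double bond inside that ring, and the double bond C2-N7 drops to a single bond. The bromine ends up next to the carbon that holds the acetyl group, and the methyl group of the alkyne next to the methylene carbon.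

The saddle point we work with has the carbonyl of the acetyl group s-cis to the reacting C2-N7 double bond. Its structure, and those of the minima on both sides, were optimised at B3LYP-D3(BJ)/def2-SVP in the gas phase. All other levels are single points on those same structures.

Now the questions. How high is the barrier for this ring closure? And how does that number differ when we keep the structures and change only the level at which we evaluate the energy? Before any energy goes on the board we fix the convention: barriers are counted from the separated molecules; unless something else is named they are given in electronic energy, in the gas phase, at B3LYP-D3(BJ)/def2-SVP.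

We take the shifts one at a time, starting with the same functional in the other basis set. In electronic energy in the gas phase, the change from B3LYP-D3(BJ)/def2-SVP to B3LYP-D3(BJ)/def2-TZVP//B3LYP-D3(BJ)/def2-SVP raises the barrier, counted from the separated molecules, by 2.5 kcal/mol. Then we go through the other functionals in turn. In electronic energy in the gas phase, the change from B3LYP-D3(BJ)/def2-SVP to M06-2X/6-31G(d)//B3LYP-D3(BJ)/def2-SVP raises the barrier, counted from the separated molecules, by 1.7 kcal/mol. Next on our list, in electronic energy in the gas phase, the change from B3LYP-D3(BJ)/def2-SVP to PBE0-D3(BJ)/def2-TZVP//B3LYP-D3(BJ)/def2-SVP raises the barrier, counted from the separated molecules, by 1.8 kcal/mol. And for the remaining level, in electronic energy in the gas phase, the change from B3LYP-D3(BJ)/def2-SVP to ωB97X-D/def2-SVP//B3LYP-D3(BJ)/def2-SVP raises the barrier, counted from the separated molecules, by 2.6 kcal/mol.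

With the shifts written down, we can put the barriers themselves beside them, in the same order. As for the heights, keeping the structures of the saddle point and of the minima on both sides as B3LYP-D3(BJ)/def2-SVP gave them, the barrier in electronic energy above the separated molecules in the gas phase is 2.8 kcal/mol at B3LYP-D3(BJ)/def2-SVP, 5.3 kcal/mol at B3LYP-D3(BJ)/def2-TZVP, 4.5 kcal/mol at M06-2X/6-31G(d), 4.6 kcal/mol at PBE0-D3(BJ)/def2-TZVP and 5.4 kcal/mol at ωB97X-D/def2-SVP.

What does the ring closure give back once both new bonds are in place? We start again from the level of the geometries, where the computed result is a reaction energy of -74.6 kcal/mol in electronic energy between the separate, relaxed molecules of the two sides at B3LYP-D3(BJ)/def2-SVP in the gas phase. The same functional in the other basis set yields a reaction energy of -68.2 kcal/mol in electronic energy between the separate, relaxed molecules of the two sides at B3LYP-D3(BJ)/def2-TZVP//B3LYP-D3(BJ)/def2-SVP in the gas phase. For the next level we write a reaction energy of -80.8 kcal/mol in electronic energy between the separate, relaxed molecules of the two sides at M06-2X/6-31G(d)//B3LYP-D3(BJ)/def2-SVP in the gas phase. Under it on the board goes a reaction energy of -78.5 kcal/mol in electronic energy between the separate, relaxed molecules of the two sides at PBE0-D3(BJ)/def2-TZVP//B3LYP-D3(BJ)/def2-SVP in the gas phase. The bottom line of the column is a reaction energy of -82.9 kcal/mol in electronic energy between the separate, relaxed molecules of the two sides at ωB97X-D/def2-SVP//B3LYP-D3(BJ)/def2-SVP in the gas phase.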